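I start at the reactant end, with the two partners as drawn. The azide is `COC(=O)CN=[N+]=[N-]`. The alkene is `C=C(C)[N+](=O)[O-]`. With labels on the reacting atoms, the whole step reads `COC(=O)C[N:3]=[N+:6]=[N-:9].C[C:8]([N+](=O)[O-])=[CH2:7]>>COC(=O)C[N:3]1[N:6]=[N:9][C@@:8](C)([N+](=O)[O-])[CH2:7]1`. The step drawn here, read from left to right, is a 1,3-dipolar cycloaddition of an azide to an alkene.

I take the azide. Three nitrogens are bonded in a chain: N3, N6, N9. N3 carries a methylene carbon, and that carbon is bonded to the ester group. N6 bears a formal positive charge and N9 a formal negative one.

Now the alkene. C7 is its methylene end. C8 is the other end of the double bond, and it carries a methyl group and a nitro group.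

Now the product as drawn. It holds a ring of five atoms. I walk round it: N3, N6, N9, C8, C7, and back to N3. N6 and N9 are joined by a double bond. C8 keeps its methyl group and its nitro group. N3 keeps its side chain.

So I can name the changes. Two bonds form, N3-C7 and N9-C8. C7-C8 drops to a single bond. N3-N6 drops to a single bond. No bond is broken in the drawing.

That settles the structures. What stays open is the path: how high it goes, and where its top stands.

I fix my terms now. The setting, unless another is named: electronic energy, B3LYP-D3(BJ)/def2-SVP, the gas phase, with a barrier measured from the complex of the two partners. By bond order is meant the Wiberg bond order in the IAO basis, by charge the IAO charge.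

I put my eye on N3 and C7, then on N9 and C8. Once 4% of the stretch of the path in which the bonds change lies behind, the electronic energy at B3LYP-D3(BJ)/def2-SVP in the gas phase has come to 7.7 kcal/mol above the complex of the two partners; N3-C7 measures 2.46 Å (bond order 0.08), N9-C8 measures 2.69 Å (0.04).

Where does the transition state lie? The transition state lies at 44% of the stretch of the path in which the bonds change.

I stay at that point and read N3-C7 and N9-C8 again. Once 44% of the stretch of the path in which the bonds change lies behind, the electronic energy at B3LYP-D3(BJ)/def2-SVP in the gas phase has come to 17.4 kcal/mol above the complex of the two partners; N3-C7 measures 2.03 Å (bond order 0.41), N9-C8 measures 2.26 Å (0.28).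

How high is the barrier? I take from the calculation a 17.4 kcal/mol barrier above the complex of the two partners, in electronic energy at B3LYP-D3(BJ)/def2-SVP in the gas phase. Right beside it stands a 20.5 kcal/mol barrier above the complex of the two partners, in electronic energy at ωB97M-V/def2-TZVP//B3LYP-D3(BJ)/def2-SVP in the gas phase.

How far have the two forming bonds come at the transition state? At the transition state the two forming bonds stand, on average, at 36% of their change in bond order; under 40% counts as early and over 60% as late, so it is early; the per cent of the stretch measures something else, the place on the way. The path has a single stage.

From the point at 44% of the stretch of the path in which the bonds change, the energy has 36.4 kcal/mol yet to fall to the minimum at the product end of the path. The calculation gives a reaction energy of -19.0 kcal/mol between the minima at the two ends of the path, in electronic energy at B3LYP-D3(BJ)/def2-SVP in the gas phase.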